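`CC(=O)OCc1cccc[c:5]1[N+:1]#[C-:9]`

C5-C9 is the bond that forms. C5-N1 is the bond that breaks. Both can be read from the reaction as drawn: `CC(=O)OCc1cccc[c:5]1[N+:1]#[C-:9]>>CC(=O)OCc1cccc[c:5]1[C:9]#[N:1]`. As drawn, from left to right, this step is a rearrangement of an isocyanide to a nitrile.

C5 is a carbon of a benzene ring, a six-membered ring of carbons. In the reactant it carries N1, and N1 is joined by a triple bond to C9. The formal charges of the drawn structure stand on these two atoms: plus on N1, minus on C9. N1 has two neighbours, C5 and C9, whereas C9 is terminal, with N1 as its one neighbour. The ring carbon next to C5 carries the second substituent, an acetoxymethyl group: a methylene carbon attached to the ring and to the oxygen of an acetate ester, whose carbonyl carbon bears a methyl group. None of the bonds of this side chain stands among the bonds that change. The remaining four ring carbons carry hydrogen.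

In the step, C5-N1 breaks and C5-C9 forms, so one bond forms and one breaks, both at C5. No atom enters or leaves, and reactant and product are isomers. In the product, `CC(=O)OCc1cccc[c:5]1[C:9]#[N:1]`, C5 bears C9, C9 keeps the triple bond to N1, N1 is terminal, and the formal charges are gone: a cyano group stands on the ring where the isocyano group stood.

Counted from the reactant at its lowest located minimum: electronic energies, gas phase, geometries from B3LYP-D3(BJ)/def2-SVP throughout. This step's barrier reads 41.7 kcal/mol at B3LYP/def2-SVP and 41.8 kcal/mol at B3LYP-D3(BJ)/def2-SVP, a move by +0.1 kcal/mol. Over 192 steps of the class, computed alike, that change has a median of +0.2 kcal/mol; its middle eight tenths run from -0.1 kcal/mol to +0.4 kcal/mol: this step lies inside that span. A small median move, +0.2 kcal/mol: on a next step of this class computed alike allow for 0.3 kcal/mol around the barrier at B3LYP/def2-SVP with the median added: so near the sum came to the barrier at B3LYP-D3(BJ)/def2-SVP in eight of ten or more of these steps. Held against this step: the sum, 41.9 kcal/mol, lies 0.1 kcal/mol from the barrier at B3LYP-D3(BJ)/def2-SVP, 41.8 kcal/mol: inside the allowance.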